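`COC(=O)[c:9]1[cH:7][cH:13][cH:2][c:10]([O:6][CH2:12][CH:3]=[CH2:4])[cH:11]1>>COC(=O)[C:9]1=[CH:7][CH:13]=[CH:2][C:10](=[O:6])[C@@H:11]1[CH2:4][CH:3]=[CH2:12]`

The reactant is a benzene ring that bears an allyl ether group and, meta to it, a methyl ester group. The product is a cyclohexadienone with the allyl group on the ring carbon between the ketone and the ester-bearing carbon. One bond forms, C11-C4, and one bond breaks, O6-C12. The transition state has the chair shape.

Reactant end of the path, transition state, product end: in that order, the labelled atoms' IAO charges, at B3LYP-D3(BJ)/def2-SVP, in e: C11 -0.16, -0.15, -0.16; C10 0.20, 0.27, 0.35; O6 -0.33, -0.44, -0.40; C12 -0.04, -0.15, -0.29; C3 -0.14, -0.16, -0.11; C4 -0.28, -0.20, -0.22; C2 -0.19, -0.17, -0.17; C13 -0.13, -0.13, -0.11; C7 -0.14, -0.13, -0.12; C9 -0.05, -0.06, -0.03.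

O6 is the ether oxygen on the ring, and C12 is the methylene carbon of the allyl group bonded to it. In the calculation, the two largest shifts toward negative charge among the labelled atoms on the way to the transition state are O6's and C12's: 0.11 e and 0.11 e.

Of the whole shift in charge on the labelled atoms about half lies before the transition state.

Again reactant end, transition state, product end of the path: the Wiberg orders (IAO basis, at B3LYP-D3(BJ)/def2-SVP) of the bonds that change: C11-C4 0.00, 0.37, 0.93; O6-C12 0.94, 0.30, 0.00; C10-O6 1.06, 1.44, 1.80; C12-C3 1.02, 1.51, 1.96; C11-C10 1.35, 1.18, 0.96; C3-C4 1.97, 1.42, 1.04; C9-C11 1.41, 1.22, 1.01; C10-C2 1.37, 1.19, 1.06; C2-C13 1.42, 1.58, 1.74; C13-C7 1.46, 1.29, 1.15; C7-C9 1.36, 1.51, 1.71.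

O6-C12 is the bond between the ether oxygen and the allyl methylene group; C11-C4 joins the ring carbon between the two substituted positions to the terminal carbon of the allyl group. By the computed orders, at the transition state O6-C12, which breaks, has gone through 69% of its change in bond order, the most among the bonds that form or break, and C11-C4, which forms, through 40%, the least.

Over the bonds that form or break (C11-C4 and O6-C12), and not over those that only change their order, the synchronicity at the transition state comes to 0.74; at 1 all of them would have gone through the same share of their change in bond order.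

In the product O6 is the ketone oxygen and C12 is the terminal alkene carbon of the allyl group.

The Wiberg orders of an atom's own changing bonds, summed at the reactant end of the path, then at the transition state, then at the product end: O6 (O6-C12 and C10-O6): 2.00, 1.74, 1.80, with a value at the transition state that is neither its lowest nor its highest by as much as 0.10; C12 (O6-C12 and C12-C3): 1.96, 1.81, 1.96, with its lowest value at the transition state.

For the passage of the allyl group from O6 to C11 the calculation finds a barrier in electronic energy above the reactant at its lowest located minimum at ωB97M-V/def2-TZVP//B3LYP-D3(BJ)/def2-SVP in the gas phase that comes to 39.7 kcal/mol.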